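Start from the structures as drawn: `COC(=O)[C@@:7]12C[C@](C)(OC)[C@@H:3]([CH:8]=[N:6]1)[N:1]=[N:4]2>>COC(=O)[C:7]1=[N:6][CH:8]=[CH:3][C@@](C)(OC)C1.[N:1]#[N:4]`. C7 is a bridgehead that carries the methyl ester group and is bonded to N4, N6 and the ring methylene. C3 is the other bridgehead: it carries one hydrogen and is bonded to N1, C8 and a quaternary carbon. That quaternary carbon bears a methyl and a methoxy group, and the ring methylene joins it to C7. N1 and N4 make up the azo bridge, C8 and N6 the imine bridge.

As drawn, from left to right, this step is a retro-Diels-Alder loss of dinitrogen from the bicyclic adduct of an azine and an alkene.

Two bonds break, C7-N4 and N1-C3. In the remaining ring, C7-N6 rises to a double bond, C8-N6 drops to a single bond and C3-C8 rises to a double bond. N4-N1 leaves as dinitrogen with a triple bond. The organic product is a six-membered ring that keeps the ester, the methyl and the methoxy group.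

The forecaster reasoned that the departing dinitrogen would give the step a strong driving force. It reasoned that the new ring would gain a conjugated system. The step should therefore run strongly downhill. The forecaster expected both bonds to break in one roughly synchronous transition state. It argued that the growing conjugation and the partial triple bond of the leaving dinitrogen should stabilise that transition state. The ester on C7 should help by conjugating with the forming double bond.

Now the energies. What follows is electronic energy at ωB97M-V/def2-TZVP on geometries from B3LYP-D3(BJ)/def2-SVP in the gas phase wherever nothing else is named, with each barrier counted from the reactant at its lowest located minimum. Reaching the saddle point costs a 9.5 kcal/mol barrier in electronic energy above the reactant at its lowest located minimum at ωB97M-V/def2-TZVP//B3LYP-D3(BJ)/def2-SVP in the gas phase. The blind forecast of 26.0 kcal/mol for the barrier in electronic energy above the reactant at its lowest located minimum at ωB97M-V/def2-TZVP//B3LYP-D3(BJ)/def2-SVP in the gas phase lies 16.5 kcal/mol over the calculated value.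

Next, the level of theory: on the geometries optimised at B3LYP-D3(BJ)/def2-SVP, the saddle point's and those of the minima on both sides, the barrier in electronic energy above the reactant at its lowest located minimum in the gas phase comes to 6.0 kcal/mol at B3LYP-D3(BJ)/def2-SVP, 4.6 kcal/mol at B3LYP-D3(BJ)/def2-TZVP, 8.8 kcal/mol at M06-2X/6-31G(d), 9.6 kcal/mol at ωB97X-D/6-311+G(d,p) and 9.5 kcal/mol at ωB97M-V/def2-TZVP. Taking the geometry's own level as the reference, in electronic energy in the gas phase, the change from B3LYP-D3(BJ)/def2-SVP to B3LYP-D3(BJ)/def2-TZVP//B3LYP-D3(BJ)/def2-SVP lowers the barrier, counted from the reactant at its lowest located minimum, by 1.4 kcal/mol. Next, in electronic energy in the gas phase, the change from B3LYP-D3(BJ)/def2-SVP to M06-2X/6-31G(d)//B3LYP-D3(BJ)/def2-SVP raises the barrier, counted from the reactant at its lowest located minimum, by 2.8 kcal/mol. Then, in electronic energy in the gas phase, the change from B3LYP-D3(BJ)/def2-SVP to ωB97X-D/6-311+G(d,p)//B3LYP-D3(BJ)/def2-SVP raises the barrier, counted from the reactant at its lowest located minimum, by 3.6 kcal/mol.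

The medium comes last. Going from the gas phase to a conductor-like polarizable continuum model of toluene at B3LYP-D3(BJ)/def2-SVP, in electronic energy, moves the barrier, counted from the reactant at its lowest located minimum, by 0.5 kcal/mol, which counts as about the same. Also, going from the gas phase to the SMD (solvation model based on density) continuum model of toluene at B3LYP-D3(BJ)/def2-SVP, in electronic energy, moves the barrier, counted from the reactant at its lowest located minimum, by 0.6 kcal/mol, which counts as about the same. Finally, going from the gas phase to the SMD (solvation model based on density) continuum model of acetonitrile at B3LYP-D3(BJ)/def2-SVP, in electronic energy, raises the barrier, counted from the reactant at its lowest located minimum, by 1.5 kcal/mol.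

Now where the step leads. The path ends on a reaction energy of -38.7 kcal/mol in electronic energy between the minima at the two ends of the path at ωB97M-V/def2-TZVP//B3LYP-D3(BJ)/def2-SVP in the gas phase. Beside it stands a reaction energy of -38.2 kcal/mol in electronic energy between the minima at the two ends of the path at B3LYP-D3(BJ)/def2-SVP in the gas phase. Last comes a reaction energy of -37.8 kcal/mol in electronic energy between the separate, relaxed molecules of the two sides at ωB97M-V/def2-TZVP//B3LYP-D3(BJ)/def2-SVP in the gas phase. The blind forecast of -45.0 kcal/mol for the reaction energy in electronic energy between the separate, relaxed molecules of the two sides at ωB97M-V/def2-TZVP//B3LYP-D3(BJ)/def2-SVP in the gas phase lies 7.2 kcal/mol under the calculated value.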